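The question is what "the barrier" of the step `C[C:8]1(C)[O:5][CH:2]=[C:6]1c1ccc(Br)cc1>>C[C:8](C)=[C:6](c1ccc(Br)cc1)[CH:2]=[O:5]` means, given that one saddle point can be quoted as several different numbers.

O5-C8 has to break, and it is the one bond lost outright. No bond forms between atoms that were apart in the reactant. O5-C2 rises to a double bond, C6-C8 rises to a double bond, and C2-C6 drops to a single bond. The reactant has a four-membered ring. Its members are O5, C2, C6 and C8, with two methyl groups on C8, the bromophenyl group on C6 and a hydrogen on C2. In the product that ring is gone: C2 is an aldehyde carbon, and the double bond joins C6 and C8.

As drawn, from left to right, this step is a four-electron ring opening of a 2H-oxete.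

Three questions stand open. How high is the saddle point above the reactant? What happens to that figure when the same geometries are taken to other levels? What does a continuum solvent do to it?

A figure needs a convention before it can be stated. The level here is ωB97M-V/def2-TZVP//B3LYP-D3(BJ)/def2-SVP in the gas phase and the kind of energy electronic energy, save where another is named; a barrier is measured from the reactant at its lowest located minimum. For this step the calculation gives a barrier in electronic energy above the reactant at its lowest located minimum at ωB97M-V/def2-TZVP//B3LYP-D3(BJ)/def2-SVP in the gas phase that comes to 28.1 kcal/mol.

That is one number for the saddle point. Now the same structures go to other levels. In the calculation, the barrier in electronic energy above the reactant at its lowest located minimum in the gas phase, always with the saddle point and the minima on both sides as optimised at B3LYP-D3(BJ)/def2-SVP, comes to 24.4 kcal/mol at B3LYP-D3(BJ)/def2-SVP, 30.6 kcal/mol at M06-2X/def2-TZVP, 26.9 kcal/mol at PBE0-D3(BJ)/def2-TZVP and 28.1 kcal/mol at ωB97M-V/def2-TZVP. Set against the level that produced the geometries, from B3LYP-D3(BJ)/def2-SVP to M06-2X/def2-TZVP//B3LYP-D3(BJ)/def2-SVP the barrier, counted from the reactant at its lowest located minimum, rises by 6.2 kcal/mol; both barriers are in electronic energy in the gas phase. Along the same line of comparison, from B3LYP-D3(BJ)/def2-SVP to PBE0-D3(BJ)/def2-TZVP//B3LYP-D3(BJ)/def2-SVP the barrier, counted from the reactant at its lowest located minimum, rises by 2.5 kcal/mol; both barriers are in electronic energy in the gas phase.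

The medium comes last, with three continuum treatments to go through. First, going from the gas phase to a conductor-like polarizable continuum model of acetonitrile at B3LYP-D3(BJ)/def2-SVP, in electronic energy, lowers the barrier, counted from the reactant at its lowest located minimum, by 2.1 kcal/mol. Second, going from the gas phase to the SMD (solvation model based on density) continuum model of acetonitrile at B3LYP-D3(BJ)/def2-SVP, in electronic energy, lowers the barrier, counted from the reactant at its lowest located minimum, by 2.0 kcal/mol. Third, going from the gas phase to a conductor-like polarizable continuum model of toluene at B3LYP-D3(BJ)/def2-SVP, in electronic energy, lowers the barrier, counted from the reactant at its lowest located minimum, by 1.1 kcal/mol.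

Where does the step lead? The path shows a -18.9 kcal/mol reaction energy in electronic energy between the minima at the two ends of the path at B3LYP-D3(BJ)/def2-SVP in the gas phase. The step ends with a -16.5 kcal/mol reaction energy in electronic energy between the minima at the two ends of the path at ωB97M-V/def2-TZVP//B3LYP-D3(BJ)/def2-SVP in the gas phase.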